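`C=C[C:9]#[N+:3][O-:7].O=C1C=C(Cl)C(=O)[CH:5]=[CH:8]1`

Two bonds form, C9-C8 and O7-C5, and no bond breaks: C9-N3 drops from a triple to a double bond, and C8-C5 drops from a double to a single bond. The atoms C9, N3 and O7 belong to one reactant, `C=C[C:9]#[N+:3][O-:7]`, a chain of three heavy atoms with a vinyl group at its carbon end. In this chain, C9 is triply bonded to N3, which carries a positive formal charge, and O7, singly bonded to N3, carries a negative formal charge. C9 has the vinyl group as its one substituent, and the carbon-carbon double bond of that group is drawn unchanged in the product. The atoms C8 and C5 belong to the other reactant, `O=C1C=C(Cl)C(=O)[CH:5]=[CH:8]1`, a quinone: a six-membered ring with two carbonyl groups facing each other across it and two carbon-carbon double bonds. One of these double bonds joins C8 and C5, each of which bears one hydrogen and is bonded to a carbonyl carbon. The other joins a carbon bearing chlorine to a carbon bearing hydrogen. The carbonyl carbon on C5 is bonded on its far side to the chlorine-bearing carbon, and the carbonyl carbon on C8 is bonded on its far side to the hydrogen-bearing carbon. The chlorine therefore lies on the side of C5 in the ring. The product, `C=C[C:9]1=[N:3][O:7][C@H:5]2C(=O)C(Cl)=CC(=O)[C@@H:8]12`, holds a new five-membered ring of C9, N3, O7, C5 and C8, which shares C5 and C8 with the six-membered ring. N3 and O7 carry no formal charge in it, and the vinyl group stays on C9. Each of C5 and C8 has four single bonds and keeps its hydrogen. Both carbonyl groups remain in the six-membered ring, and the chlorine remains on its carbon, still doubly bonded to the neighbouring hydrogen-bearing carbon. For this reaction's class there is a card, counted over 54 reactions that we computed ourselves; as drawn, each is a 1,3-dipolar cycloaddition of a nitrile oxide to an alkene, and each has a path that joins its two ends; all of them pair a nitrile oxide with a doubly activated cyclic alkene; of this reaction the same holds, and the card was counted without it. A barrier counts from the separated molecules; all energies are electronic, at ωB97M-V/def2-TZVP//B3LYP-D3(BJ)/def2-SVP in the gas phase. Eight of ten barriers of the card lie between 5.1 kcal/mol and 12.6 kcal/mol; the median, 7.4 kcal/mol, is the estimate for this reaction. The card's test on itself: each member is left out in turn and given the median of the others; the mean absolute error is 2.3 kcal/mol, and 56% of the estimates lie within two kcal/mol. This reaction's calculated barrier is 8.8 kcal/mol. Against the card's middle eight tenths this barrier lies inside the span. The estimate is 1.4 kcal/mol too low; this miss is smaller than the card's mean error, 2.3 kcal/mol. At the saddle point, C9-C8: between 2.11 Å and 2.24 Å in eight of ten of the card's reactions, 2.16 Å in their median, which is the estimate, 2.14 Å in the calculation, 0.02 Å apart; O7-C5: between 2.20 Å and 2.38 Å in eight of ten of the card's reactions, 2.29 Å in their median, which is the estimate, 2.25 Å in the calculation, 0.04 Å apart. O7-C5 is the longer of the two forming bonds in the card's estimate and in the calculation alike. As judged by how far its bonds have changed, the saddle point is early.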